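In `CC(C)C[C:2](=[O:5])[CH:4]=[C:7]=[O:8]` an isobutyl group sits on the carbonyl carbon C2, which is double-bonded to O5 and joined by a single bond to C4. C4 carries one hydrogen and is double-bonded to the ketene carbon C7, which is in turn double-bonded to O8 and carries no hydrogen. The partner `C[C:10]#[CH:1]` is a terminal alkyne: C10 bears a methyl group, C1 bears one hydrogen, and a triple bond joins the two carbons. Written out with these labels, the reaction is `CC(C)C[C:2](=[O:5])[CH:4]=[C:7]=[O:8].C[C:10]#[CH:1]>>CC(C)C[c:2]1[o:5][c:10](C)[cH:1][c:7](=[O:8])[cH:4]1`. As drawn, from left to right, this step is a [4+2] cycloaddition of an alpha-oxoketene with an alkyne to a 4H-pyran-4-one. Two bonds form, and each of them joins the two molecules. O5-C10 forms between the carbonyl oxygen of the alpha-oxoketene and the alkyne carbon bearing the methyl group. C7-C1 forms between the ketene carbon and the alkyne carbon bearing hydrogen. Four further bonds differ between the drawn structures. O5-C2 drops to a single bond. C2-C4 rises to a double bond. C4-C7 drops to a single bond. The triple bond C10-C1 becomes a double bond. C7-O8 is drawn as a double bond on both sides of the reaction. The product `CC(C)C[c:2]1[o:5][c:10](C)[cH:1][c:7](=[O:8])[cH:4]1` contains a new six-membered ring in which O5 is bonded to both C2 and C10, and C7 is bonded to C1 and C4 and carries the exocyclic oxygen O8; the isobutyl group remains on C2 and the methyl group on C10. Barriers from the separated molecules, in electronic energy, in the gas phase, on geometries optimised at B3LYP-D3(BJ)/def2-SVP. This step's barrier is 18.3 kcal/mol at B3LYP/def2-SVP and 12.2 kcal/mol at B3LYP-D3(BJ)/def2-SVP: it moves by -6.1 kcal/mol. For that change the class's median is -6.0 kcal/mol over 127 steps computed alike; eight of ten lie between -6.9 kcal/mol and -5.2 kcal/mol; this step lies inside that span. What to allow for on a next step of this class computed alike: 0.9 kcal/mol around the barrier at B3LYP/def2-SVP with the class's median added, as in eight of ten or more of these steps. On this step itself 18.3 kcal/mol with the median added gives 12.3 kcal/mol, 0.1 kcal/mol from the 12.2 kcal/mol at B3LYP-D3(BJ)/def2-SVP: within that allowance; with nothing added the two barriers lie 6.1 kcal/mol apart; this step is itself among the 127 steps counted. With the geometries unchanged, a better level, ωB97M-V/def2-TZVP, gives this step a barrier of 20.1 kcal/mol.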